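`COC(OC)[C@H](C)[c:2]1[n:3][s:7][c:4](=O)[o:8]1`

Both reactants are built on the same five-membered ring, which holds one sulfur, one nitrogen, one oxygen and two carbons. The ring carbon C2 is bonded to N3 and O8, and C4, which carries the carbonyl oxygen outside the ring, is bonded to S7 and O8. The side chain on C2 begins at a stereocentre that bears a methyl group, a hydrogen and the group that is changed. That group is dimethoxymethyl in `COC(OC)[C@H](C)[c:2]1[n:3][s:7][c:4](=O)[o:8]1` and trifluoroacetyl in `C[C@@H](C(=O)C(F)(F)F)[c:2]1[n:3][s:7][c:4](=O)[o:8]1`. In both members C2-O8 breaks and S7-C4 breaks. Carbon dioxide leaves with C4 and O8, and the drawn product ends in a chain of C2, N3 and S7, with a formal positive charge on N3 and a formal negative charge on S7. The changed group stands on no reacting atom: it is attached to the carbon next to C2.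

The forecaster reasoned that this saturated carbon would let only weak inductive effects through to C2. The forecaster argued that positive character would gather on the C2-N3 unit. The trifluoroacetyl group should pull density from C2 and raise the barrier a little. The dimethoxymethyl group should withdraw considerably less and be marginally kinder to the emerging dipole. The forecaster concluded that the two barriers would be about the same and that the gap between them would be small.

Energies are given in electronic energy at ωB97M-V/def2-TZVP//B3LYP-D3(BJ)/def2-SVP in the gas phase, unless something else is named, and a barrier is counted from the reactant at its lowest located minimum. Concerning the two barriers, the blind forecast that the two barriers would come out about the same does not hold: the barrier in electronic energy above the reactant at its lowest located minimum at ωB97M-V/def2-TZVP//B3LYP-D3(BJ)/def2-SVP in the gas phase for the dimethoxymethyl member, 37.4 kcal/mol, is lower than that for the trifluoroacetyl member, 42.0 kcal/mol. The blind forecast of 0.6 kcal/mol for the gap between the two barriers in electronic energy above the reactant at its lowest located minimum at ωB97M-V/def2-TZVP//B3LYP-D3(BJ)/def2-SVP in the gas phase came out 4.0 kcal/mol too small. In the calculation, the barrier in electronic energy above the reactant at its lowest located minimum at ωB97M-V/def2-TZVP//B3LYP-D3(BJ)/def2-SVP in the gas phase of the trifluoroacetyl member lies 4.6 kcal/mol above that of the dimethoxymethyl member.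

What do the two transition states look like? By bond order is meant the Wiberg bond order in the IAO basis, by charge the IAO charge, at B3LYP-D3(BJ)/def2-SVP. Of the two breaking bonds, C2-O8 stands at the atom beside the stereocentre, and the other one to ask about is S7-C4. The optimised structures have C2-O8 at 2.06 Å and S7-C4 at 2.17 Å at the transition state of the dimethoxymethyl member, and C2-O8 at 2.03 Å and S7-C4 at 2.23 Å at the transition state of the trifluoroacetyl member. The two members are about the same in the C2-O8 distance, the charge on S7, the charge on C4 and the charge on O8, all at the transition state. For the remaining bond, S7-C4 at the transition state of the dimethoxymethyl member, 2.17 Å, is shorter than that bond at the transition state of the trifluoroacetyl member, 2.23 Å.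

How evenly do the two bonds change within each member? Here C2-O8 is further along than S7-C4 at the transition state of the dimethoxymethyl member, and at the transition state of the trifluoroacetyl member, S7-C4 is less advanced than C2-O8. As for the position of the saddle point on the path, the transition state is late in both members. At the end of the step, the reaction energy in electronic energy between the separate, relaxed molecules of the two sides at ωB97M-V/def2-TZVP//B3LYP-D3(BJ)/def2-SVP in the gas phase for the trifluoroacetyl member, 24.5 kcal/mol, is higher than that for the dimethoxymethyl member, 21.3 kcal/mol. For comparison, the barrier in electronic energy above the reactant at its lowest located minimum at B3LYP-D3(BJ)/def2-SVP in the gas phase for the dimethoxymethyl member, 31.0 kcal/mol, is lower than that for the trifluoroacetyl member, 34.6 kcal/mol.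

Does the S7-C4 distance at the transition state go along with the barrier here?

In this pair the lower barrier in electronic energy above the reactant at its lowest located minimum at ωB97M-V/def2-TZVP//B3LYP-D3(BJ)/def2-SVP in the gas phase goes with the shorter S7-C4 distance at the transition state.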